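Student: How far does the barrier of this fragmentation move when the same stationary points are evaluated at other levels?

Tutor: Let us look at the molecule before any energy. The reactant `C[C@H:5]1C[N:1]1[CH2:6][C:8]#[N:3]` is a three-membered ring made of N1, C5 and one methylene carbon. C5 carries a methyl group and the hydrogen H5. N1 carries the methylene C6, and C6 is joined to the cyano carbon C8, which ends in N3. The products are `C[C:5]1=[N:1]C1` and `[NH:3]=[C:8]=[CH2:6]`.

Now compare the two sides bond by bond. C5-H5 breaks and N3-H5 forms, so the hydrogen moves from the ring carbon to the cyano nitrogen. N1-C6 breaks, and that cut separates the side chain from the ring. In the ring fragment, C5-N1 rises to a double bond. In the departing fragment, C6-C8 rises to a double bond. The triple bond C8-N3 is drawn as a double bond in the product. Follow the atoms round: H5, C5, N1, C6, C8, N3 and back to H5. At the saddle point these reacting atoms form a ring of six atoms.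

What does it cost to reach that saddle point, and how much energy separates the two ends of the path? One convention is needed for that: what follows is electronic energy at B3LYP-D3(BJ)/def2-SVP in the gas phase wherever nothing else is named, with each barrier counted from the minimum at the reactant end of the path. On its own geometries, the calculation gives a barrier of 64.6 kcal/mol in electronic energy above the minimum at the reactant end of the path at B3LYP-D3(BJ)/def2-SVP in the gas phase. For the step from end to end it gives a reaction energy in electronic energy between the minima at the two ends of the path at B3LYP-D3(BJ)/def2-SVP in the gas phase that comes to 38.6 kcal/mol.

What remains when the dispersion term is left out? The calculation then gives a barrier of 65.9 kcal/mol in electronic energy above the minimum at the reactant end of the path at B3LYP/def2-SVP//B3LYP-D3(BJ)/def2-SVP in the gas phase. Beside it stands a reaction energy in electronic energy between the minima at the two ends of the path at B3LYP/def2-SVP//B3LYP-D3(BJ)/def2-SVP in the gas phase that comes to 37.7 kcal/mol. As for the term itself, at B3LYP-D3(BJ)/def2-SVP, in electronic energy, the D3(BJ) dispersion term lowers the barrier, counted from the minimum at the reactant end of the path, by 1.3 kcal/mol.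

And what comes out at the third level? There the calculation gives a barrier of 72.5 kcal/mol in electronic energy above the minimum at the reactant end of the path at M06-2X/def2-TZVP//B3LYP-D3(BJ)/def2-SVP in the gas phase. The energy of the step is a reaction energy in electronic energy between the minima at the two ends of the path at M06-2X/def2-TZVP//B3LYP-D3(BJ)/def2-SVP in the gas phase that comes to 40.8 kcal/mol. As for the shift you asked about, set against B3LYP-D3(BJ)/def2-SVP, M06-2X/def2-TZVP//B3LYP-D3(BJ)/def2-SVP raises the barrier, counted from the minimum at the reactant end of the path, by 7.9 kcal/mol, both in electronic energy in the gas phase.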